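Bonds to make and break, noted for later me, in `Clc1ccc(/[CH:6]=[S+:7]/[O-:1])cc1.CS[C:9]#[CH:2]>>CS[C:9]1=[CH:2][C@@H:6](c2ccc(Cl)cc2)[S:7][O:1]1`: C6-C2 and O1-C9 are the two new bonds. C6-S7 drops to a single bond. C2-C9 is triple in the alkyne and double in the product.

The step drawn here, read from left to right, is a 1,3-dipolar cycloaddition of a sulfine (a thiocarbonyl oxide) to an alkyne.

Reading the labels: C6 carries one hydrogen and the chlorophenyl group, and S7 is bonded to both C6 and O1 in the sulfine, with a formal plus on S7 and a formal minus on O1. The alkyne has a hydrogen on C2 and the methylthio group on C9. So the terminal carbon C2 ends up bonded to C6, and C9, the carbon carrying sulfur, ends up bonded to O1. The product is a five-membered ring of C9, C2, C6, S7 and O1, drawn with no formal charges and with C6 as a stereocentre.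

At the saddle point the reacting atoms form a ring of five atoms. That saddle point and the minima on both sides were optimised at B3LYP-D3(BJ)/def2-SVP in the gas phase, and every other level here is a single point on those structures. How high is the barrier, and what is the reaction energy? How large is the shift at each of the other levels?

Convention for these notes: energies are given in electronic energy at B3LYP-D3(BJ)/def2-SVP in the gas phase, unless something else is named, and a barrier is counted from the separated molecules. The climb to the saddle point comes out as a 3.9 kcal/mol barrier in electronic energy above the separated molecules at B3LYP-D3(BJ)/def2-SVP in the gas phase. The whole step carries a reaction energy in electronic energy between the separate, relaxed molecules of the two sides at B3LYP-D3(BJ)/def2-SVP in the gas phase that comes to -62.9 kcal/mol.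

On those geometries, the next single point gives a 10.7 kcal/mol barrier in electronic energy above the separated molecules at B3LYP/6-31G(d)//B3LYP-D3(BJ)/def2-SVP in the gas phase. For the whole step there is a reaction energy in electronic energy between the separate, relaxed molecules of the two sides at B3LYP/6-31G(d)//B3LYP-D3(BJ)/def2-SVP in the gas phase that comes to -54.8 kcal/mol. Going from B3LYP-D3(BJ)/def2-SVP to B3LYP/6-31G(d)//B3LYP-D3(BJ)/def2-SVP, in electronic energy in the gas phase, raises the barrier, counted from the separated molecules, by 6.9 kcal/mol.

Again on those geometries, another single point yields a 9.5 kcal/mol barrier in electronic energy above the separated molecules at ωB97X-D/def2-SVP//B3LYP-D3(BJ)/def2-SVP in the gas phase. Over the whole step I note a reaction energy in electronic energy between the separate, relaxed molecules of the two sides at ωB97X-D/def2-SVP//B3LYP-D3(BJ)/def2-SVP in the gas phase that comes to -68.3 kcal/mol. Going from B3LYP-D3(BJ)/def2-SVP to ωB97X-D/def2-SVP//B3LYP-D3(BJ)/def2-SVP, in electronic energy in the gas phase, raises the barrier, counted from the separated molecules, by 5.7 kcal/mol.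

Last on my list, and on the same geometries, comes a 14.2 kcal/mol barrier in electronic energy above the separated molecules at M06-2X/def2-TZVP//B3LYP-D3(BJ)/def2-SVP in the gas phase. The two sides of the step are separated by a reaction energy in electronic energy between the separate, relaxed molecules of the two sides at M06-2X/def2-TZVP//B3LYP-D3(BJ)/def2-SVP in the gas phase that comes to -51.6 kcal/mol. Going from B3LYP-D3(BJ)/def2-SVP to M06-2X/def2-TZVP//B3LYP-D3(BJ)/def2-SVP, in electronic energy in the gas phase, raises the barrier, counted from the separated molecules, by 10.3 kcal/mol.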